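`COC(=O)C[C:9]#[N+:8][CH-:4][C:2](C(C)(C)C)=[O:1]`

Let's begin with what has to be made: the one bond to form is C9-O1, and you can read it off `COC(=O)C[C:9]#[N+:8][CH-:4][C:2](C(C)(C)C)=[O:1]>>COC(=O)C[c:9]1[n:8][cH:4][c:2](C(C)(C)C)[o:1]1`. What else changes on that drawing? C2-O1 drops to a single bond. C4-C2 rises to a double bond. The triple bond C9-N8 drops to a double bond. And what has to break? No bond breaks outright, and each atom keeps the neighbours it already had. Now count the atoms of the ring in the product: one oxygen, one nitrogen and three carbons, five in all. Look at the formal charges as well. In the reactant N8 carries a plus and C4 a minus, and the product carries neither.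

What differs from member to member? There is one place only, the group on C9, the carbon that takes up the new bond. C2 carries the same branched alkyl group in all nine, so the change sits directly on one of the two ring-closing atoms. You can sort the nine into three families by reading the drawings.

The first family has oxygen in the group. In `COC(=O)CC#[N+][CH-]C(=O)C(C)(C)C`, the (methoxycarbonyl)methyl member, a methylene carries the ester through its carbonyl carbon. In `CC(=O)OCC#[N+][CH-]C(=O)C(C)(C)C`, the acetoxymethyl member, a methylene carries the ester through its oxygen. In `CC(C)(C)C(=O)[CH-][N+]#CC1OCCO1`, the 1,3-dioxolan-2-yl member, the attached carbon sits in a five-membered ring between two oxygens. The second family is saturated and holds only carbon and hydrogen: the isopropyl member, `CC(C)C#[N+][CH-]C(=O)C(C)(C)C`, the cyclopropyl member, `CC(C)(C)C(=O)[CH-][N+]#CC1CC1`, and the cyclobutyl member, `CC(C)(C)C(=O)[CH-][N+]#CC1CCC1`. The third family attaches an unsaturated ring directly: the 2-furyl member, `CC(C)(C)C(=O)[CH-][N+]#Cc1ccco1`, the 3-furyl member, `CC(C)(C)C(=O)[CH-][N+]#Cc1ccoc1`, and the 3-chlorophenyl member, `CC(C)(C)C(=O)[CH-][N+]#Cc1cccc(Cl)c1`.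

So how high is the barrier to closing this ring? Here the level is ωB97M-V/def2-TZVP//B3LYP-D3(BJ)/def2-SVP in the gas phase, energies are told in electronic energy and a barrier is measured from the minimum at the reactant end of the path, save where something else is named. Take the members in pairs, and begin across two families: the barrier in electronic energy above the minimum at the reactant end of the path at ωB97M-V/def2-TZVP//B3LYP-D3(BJ)/def2-SVP in the gas phase for the (methoxycarbonyl)methyl member, 0.4 kcal/mol, and that for the isopropyl member, 0.0 kcal/mol, are about the same. Now put a saturated ring beside a furan ring: the barrier in electronic energy above the minimum at the reactant end of the path at ωB97M-V/def2-TZVP//B3LYP-D3(BJ)/def2-SVP in the gas phase for the cyclopropyl member, 0.1 kcal/mol, and that for the 3-furyl member, 0.7 kcal/mol, are about the same. The 2-furyl member comes on its own, with a barrier of 0.7 kcal/mol in electronic energy above the minimum at the reactant end of the path at ωB97M-V/def2-TZVP//B3LYP-D3(BJ)/def2-SVP in the gas phase for the 2-furyl member. Next, an oxygen-bearing group meets a saturated ring: the barrier in electronic energy above the minimum at the reactant end of the path at ωB97M-V/def2-TZVP//B3LYP-D3(BJ)/def2-SVP in the gas phase for the acetoxymethyl member, 1.4 kcal/mol, is higher than that for the cyclobutyl member, 0.3 kcal/mol. The last pair again crosses two families: the barrier in electronic energy above the minimum at the reactant end of the path at ωB97M-V/def2-TZVP//B3LYP-D3(BJ)/def2-SVP in the gas phase for the 3-chlorophenyl member, 0.7 kcal/mol, and that for the 1,3-dioxolan-2-yl member, 1.3 kcal/mol, are about the same. Over all nine, the calculation gives a range of 1.4 kcal/mol between the lowest and the highest value of the barrier in electronic energy above the minimum at the reactant end of the path at ωB97M-V/def2-TZVP//B3LYP-D3(BJ)/def2-SVP in the gas phase in the series.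

What else changes from member to member? Take one quantity at a time, and begin with the place of the saddle point on the path. By bond order is meant the Wiberg bond order in the IAO basis, by charge the IAO charge, at B3LYP-D3(BJ)/def2-SVP. As for that place, the transition state is early in all nine members.

How far apart are the two ring-closing atoms there? In the oxygen-bearing family you find C9-O1 at 2.45 Å at the transition state of the (methoxycarbonyl)methyl member, C9-O1 at 2.45 Å at the transition state of the acetoxymethyl member and C9-O1 at 2.45 Å at the transition state of the 1,3-dioxolan-2-yl member. The saturated family shows C9-O1 at 2.59 Å at the transition state of the isopropyl member, C9-O1 at 2.50 Å at the transition state of the cyclopropyl member and C9-O1 at 2.56 Å at the transition state of the cyclobutyl member. The family with unsaturated rings shows C9-O1 at 2.46 Å at the transition state of the 2-furyl member, C9-O1 at 2.62 Å at the transition state of the 3-furyl member and C9-O1 at 2.51 Å at the transition state of the 3-chlorophenyl member.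

Now stay at that point and ask about the carbon that carries the varied group. What charge does it hold? Among the oxygen-bearing groups there is C9 with a charge of 0.12 e at the transition state of the (methoxycarbonyl)methyl member, C9 with a charge of 0.11 e at the transition state of the acetoxymethyl member and C9 with a charge of 0.10 e at the transition state of the 1,3-dioxolan-2-yl member. The saturated groups have C9 with a charge of 0.14 e at the transition state of the isopropyl member, C9 with a charge of 0.18 e at the transition state of the cyclopropyl member and C9 with a charge of 0.16 e at the transition state of the cyclobutyl member. The unsaturated rings have C9 with a charge of 0.10 e at the transition state of the 2-furyl member, C9 with a charge of 0.18 e at the transition state of the 3-furyl member and C9 with a charge of 0.20 e at the transition state of the 3-chlorophenyl member.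

One quantity remains: what lies between the two ends of the path? The oxygen-bearing family has a reaction energy of -50.8 kcal/mol in electronic energy between the minima at the two ends of the path at ωB97M-V/def2-TZVP//B3LYP-D3(BJ)/def2-SVP in the gas phase for the (methoxycarbonyl)methyl member, a reaction energy of -46.9 kcal/mol in electronic energy between the minima at the two ends of the path at ωB97M-V/def2-TZVP//B3LYP-D3(BJ)/def2-SVP in the gas phase for the acetoxymethyl member and a reaction energy of -48.1 kcal/mol in electronic energy between the minima at the two ends of the path at ωB97M-V/def2-TZVP//B3LYP-D3(BJ)/def2-SVP in the gas phase for the 1,3-dioxolan-2-yl member. For the saturated family the calculation has a reaction energy of -48.9 kcal/mol in electronic energy between the minima at the two ends of the path at ωB97M-V/def2-TZVP//B3LYP-D3(BJ)/def2-SVP in the gas phase for the isopropyl member, a reaction energy of -47.8 kcal/mol in electronic energy between the minima at the two ends of the path at ωB97M-V/def2-TZVP//B3LYP-D3(BJ)/def2-SVP in the gas phase for the cyclopropyl member and a reaction energy of -49.2 kcal/mol in electronic energy between the minima at the two ends of the path at ωB97M-V/def2-TZVP//B3LYP-D3(BJ)/def2-SVP in the gas phase for the cyclobutyl member. The unsaturated rings come with a reaction energy of -48.1 kcal/mol in electronic energy between the minima at the two ends of the path at ωB97M-V/def2-TZVP//B3LYP-D3(BJ)/def2-SVP in the gas phase for the 2-furyl member, a reaction energy of -50.4 kcal/mol in electronic energy between the minima at the two ends of the path at ωB97M-V/def2-TZVP//B3LYP-D3(BJ)/def2-SVP in the gas phase for the 3-furyl member and a reaction energy of -51.5 kcal/mol in electronic energy between the minima at the two ends of the path at ωB97M-V/def2-TZVP//B3LYP-D3(BJ)/def2-SVP in the gas phase for the 3-chlorophenyl member. Now lay these nine values beside the barriers: across the series the barrier in electronic energy above the minimum at the reactant end of the path at ωB97M-V/def2-TZVP//B3LYP-D3(BJ)/def2-SVP in the gas phase shows no usable straight-line relation with the reaction energy in electronic energy between the minima at the two ends of the path at ωB97M-V/def2-TZVP//B3LYP-D3(BJ)/def2-SVP in the gas phase.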